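`N/[C:9]([OH:2])=[C:5](\N)[CH:8]=O`

Two bonds have to be broken and one made in this fragmentation: C5-C8 breaks, C9-O2 breaks, and C8-O2 forms. The starting material `N/[C:9]([OH:2])=[C:5](\N)[CH:8]=O` carries a hydroxyl group on C9 and a formyl group on C5, with an amino group on each of these two alkene carbons. The oxygen O2 leaves C9 and ends on the formyl carbon C8, which in turn leaves C5. What remains of the carbon skeleton is the diaminoalkyne `N[C:9]#[C:5]N`, and C9-C5, drawn as a double bond in the reactant, is drawn as a triple bond in this product. The fragment that departs is `O=[CH:8][OH:2]`, in which C8 keeps its hydrogen and its carbonyl oxygen, and O2 keeps its hydrogen. At the saddle point the reacting atoms C9, O2, C8 and C5 form a ring of four atoms.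

Two questions are open for this case. How high is the barrier of such a step at the level at which the geometries were optimised? And how much does that number move when the same geometries are evaluated at other levels?

A convention is needed at this point: the level is B3LYP-D3(BJ)/def2-SVP in the gas phase and the energies are given in electronic energy, unless something else is named; a barrier is counted from the minimum at the reactant end of the path. For the climb to the saddle point the calculation gives a barrier of 72.5 kcal/mol in electronic energy above the minimum at the reactant end of the path at B3LYP-D3(BJ)/def2-SVP in the gas phase. For the balance of the step it gives a reaction energy of 38.9 kcal/mol in electronic energy between the minima at the two ends of the path at B3LYP-D3(BJ)/def2-SVP in the gas phase.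

The same functional and basis set with the dispersion term left out comes next. The calculation gives a barrier of 72.1 kcal/mol in electronic energy above the minimum at the reactant end of the path at B3LYP/def2-SVP//B3LYP-D3(BJ)/def2-SVP in the gas phase. In the calculation, going from B3LYP-D3(BJ)/def2-SVP to B3LYP/def2-SVP//B3LYP-D3(BJ)/def2-SVP, in electronic energy in the gas phase, moves the barrier, counted from the minimum at the reactant end of the path, by 0.4 kcal/mol, which counts as about the same. The balance of the step comes out as a reaction energy of 37.7 kcal/mol in electronic energy between the minima at the two ends of the path at B3LYP/def2-SVP//B3LYP-D3(BJ)/def2-SVP in the gas phase.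

The remaining level changes both the functional and the basis set. Here the calculation gives a barrier of 75.3 kcal/mol in electronic energy above the minimum at the reactant end of the path at M06-2X/def2-TZVP//B3LYP-D3(BJ)/def2-SVP in the gas phase, and for the step as a whole a reaction energy of 34.2 kcal/mol in electronic energy between the minima at the two ends of the path at M06-2X/def2-TZVP//B3LYP-D3(BJ)/def2-SVP in the gas phase. Against the level of the geometries, going from B3LYP-D3(BJ)/def2-SVP to M06-2X/def2-TZVP//B3LYP-D3(BJ)/def2-SVP, in electronic energy in the gas phase, raises the barrier, counted from the minimum at the reactant end of the path, by 2.8 kcal/mol.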